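`[RhH:1]<-1(<-[C-]#[O+])(<-[C-:4]#[O+])(<-[CH2:3]=[CH:2]1[C@@]1(C[C@@H](O)[C@]2([C@H]3[C@@](CCC3)([C@@H](C)C1)CC[C@H]2C)C)C)<-[P](C)(c1ccccc1)C>>[Rh:1](<-[P](c1ccccc1)(C)C)(<-[C-:4]#[O+])(<-[C-]#[O+])[C@H:2]([CH3:3])[C@]1(C[C@@H]([C@]23CCC[C@H]2[C@]([C@H](C)CC3)(C)[C@@H](C1)O)C)C`

Start at the five-membered ring at the far end of the skeleton, locked onto a six-membered ring and an eight-membered ring. Walk along the eight-membered ring, past its methyl groups and its hydroxyl group, until you reach a ring carbon with no hydrogen on it. That carbon carries one methyl group and the vinyl group, and the vinyl group is C2 and C3, with C3 as the terminal carbon. This pair sits side-on on Rh1, and here the walk reaches the metal.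

All the numbers in these notes come from one calculation. The neural network potential OrbMol v2 yielded both geometries and energies. Back to the drawing now. An arrow marks a ligand atom that lends electrons to the metal, and arrows from neighbouring carbons stand for one side-on hold. The ligands on Rh1 at the start include dimethylphenylphosphine and two carbon monoxide ligands. C4 is the carbon of one of those carbonyl ligands, and H1 sits directly on Rh1. What happens here is an insertion of an alkene into a rhodium-hydrogen bond that gives the branched alkyl. By the drawing, C3-H1 forms, and Rh1-H1 and Rh1-C3 break. Rh1 keeps C2, which sits beside the ring carbon with no hydrogen.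

The drawing gives connections only, and the path stays open. Does the alkene have to turn before H1 can move? How far has H1 left Rh1 at the top of the climb? How far is it from C3 by then, and how far is C3 from Rh1? What does the climb cost?

Take the alkene first. The alkene starts turned across the bond from Rh1 to H1 and must line up on the way. Now follow H1. Rh1-H1 is 1.56 Å in the reactant form and 1.63 Å at the saddle point. C3-H1 goes from 1.53 Å at the transition state to 1.09 Å in the product form. On the metal side, Rh1-C3 is 2.20 Å at the transition state, and Rh1-C2 reads 2.15 Å at the transition state. The angle C2-Rh1-H1 is 74° at the transition state. C2-C3 comes to 1.45 Å at the transition state, against 1.40 Å in the reactant form and 1.53 Å in the product form. Rh1-C4 is 1.93 Å in the reactant form and 1.96 Å at the saddle point.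

On to the energies. OrbMol v2 aims to copy ωB97M-V/def2-TZVPD, and a small network taught at this level on like steps corrected the electronic energies. Zero-point energy is left out of the electronic energies, while a hydrogen moves in this step. Gas-phase electronic energy is meant, measured from the starting minimum. The step climbs an 18.4 kcal/mol barrier. A single starting conformer lies behind the barrier. Counted from the start, the final form is 1.9 kcal/mol lower. Forms with the ligands rearranged were not computed. This is a single step of the cycle, from a complex taken as formed.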